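What does the group on the diazo carbon do to the barrier when a diazo compound adds across a terminal alkyne?

Good question, and the place to begin is the drawing, looking at what sits on the reacting atoms. In `[N-:7]=[N+:5]=[CH:6]S(=O)(=O)c1ccccc1` the diazo carbon C6 carries one hydrogen and a phenylsulfonyl group, with the sulfur bonded directly to C6. In `[N-:7]=[N+:5]=[CH:6]c1ccc(Cl)cc1` and `[N-:7]=[N+:5]=[CH:6]c1ccccc1` C6 is bonded to a ring carbon instead, of a 4-chlorophenyl group in the one and a phenyl group in the other. The chlorine stands para to C6, at the far side of that ring. In `CC(C)(C)[CH:6]=[N+:5]=[N-:7]` C6 is bonded to the central carbon of a tert-butyl group. Every member also has C6 joined to N5, and N5 joined to the terminal nitrogen N7.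

The partner is the same each time, `[CH:2]#[C:9]CC#N`. C2 is its terminal alkyne carbon, which bears a hydrogen, and C9 is the internal one. A methylene links C9 to the cyano group.

Now let one member react, as drawn: `O=S(=O)(c1ccccc1)[CH:6]=[N+:5]=[N-:7].N#CC[C:9]#[CH:2]>>N#CC[C:9]1=[CH:2][C@@H:6](S(=O)(=O)c2ccccc2)[N:5]=[N:7]1`. Two bonds form, C6-C2 and N7-C9, and C6-N5 drops to a single bond while C2-C9 drops from a triple to a double bond. The product ring has five members: C6, N5, N7, C9 and C2. All four members do the same thing, so the varied group sits directly on a reacting atom each time. By the atom bonded to C6, they fall into three kinds: sulfur in one, a ring carbon in two, and a saturated carbon in one.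

From the structures alone, the forecaster reasoned that electron density on C6 would govern the barrier. It expected that the tert-butyl member would have the lowest barrier, since that group should push density toward C6 and should add no conjugation to the starting diazo compound. The forecaster thought that phenyl would come second, because it should help C6 in the transition state but should also stabilise the starting material. A para chlorine was thought to pull density off C6, which would place the 4-chlorophenyl member above phenyl. The phenylsulfonyl group should deplete C6, and the forecaster expected that member to have the highest barrier.

For the numbers that come now, barriers are counted from the separated molecules; unless something else is named they are given in electronic energy, in the gas phase, at ωB97M-V/def2-TZVP//B3LYP-D3(BJ)/def2-SVP. The blind forecast that the barriers would rise in the order the tert-butyl member, the phenyl member, the 4-chlorophenyl member and the phenylsulfonyl member holds as far as the calculation tells them apart: in rising order of the barrier in electronic energy above the separated molecules at ωB97M-V/def2-TZVP//B3LYP-D3(BJ)/def2-SVP in the gas phase: the tert-butyl member, 11.2 kcal/mol; the phenyl member, 14.2 kcal/mol, and the 4-chlorophenyl member, 14.5 kcal/mol, and the phenylsulfonyl member, 15.2 kcal/mol, about the same. The four members stretch over a range of 4.0 kcal/mol between the lowest and the highest value of the barrier in electronic energy above the separated molecules at ωB97M-V/def2-TZVP//B3LYP-D3(BJ)/def2-SVP in the gas phase in the series.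

Which other quantity changes from member to member? Start with the energy of the whole reaction. In rising order of the reaction energy in electronic energy between the separate, relaxed molecules of the two sides at ωB97M-V/def2-TZVP//B3LYP-D3(BJ)/def2-SVP in the gas phase: the tert-butyl member, -63.4 kcal/mol; the phenylsulfonyl member, -58.4 kcal/mol; the phenyl member, -56.4 kcal/mol, and the 4-chlorophenyl member, -56.2 kcal/mol, about the same.

Next, look at the transition state itself, where the reacting atoms form a ring of five atoms. Bond orders are Wiberg bond orders in the IAO basis and charges are IAO charges, at B3LYP-D3(BJ)/def2-SVP. The transition state is early in all four members. Take the distance across the new bond at C6 member by member. The calculation has C6-C2 at 2.21 Å at the transition state of the phenylsulfonyl member and C6-C2 at 2.24 Å at the transition state of the 4-chlorophenyl member. Then come C6-C2 at 2.23 Å at the transition state of the phenyl member and C6-C2 at 2.27 Å at the transition state of the tert-butyl member. The other new bond can be read in one line: in rising order of the length of N7-C9 at the transition state: the 4-chlorophenyl member, 2.31 Å, and the phenyl member, 2.31 Å, about the same; the phenylsulfonyl member, 2.36 Å, and the tert-butyl member, 2.36 Å, about the same.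

Last come the charges. On the alkyne side, the optimised structures put a charge of -0.21 e on C2 at the transition state of the phenylsulfonyl member, set beside a charge of -0.23 e on C2 at the transition state of the tert-butyl member. Now return to the atom that carries the varied group. In rising order of the charge on C6 at the transition state: the phenylsulfonyl member, -0.36 e; the tert-butyl member, -0.13 e, and the 4-chlorophenyl member, -0.12 e, and the phenyl member, -0.11 e, about the same. By this measure, the forecaster's expectation that the phenylsulfonyl group would deplete C6 does not hold.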